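`C/[N:4]=[CH:2]/[C:6]([N+](=O)[O-])=[CH:8]\[O:9][C:5](C)=O>>C[N:4](/[CH:2]=[C:6](/[N+](=O)[O-])[CH:8]=[O:9])[C:5](C)=O`

`C/[N:4]=[CH:2]/[C:6](Br)=[CH:8]\[O:9][C:5](C)=O>>C[N:4](/[CH:2]=[C:6](/Br)[CH:8]=[O:9])[C:5](C)=O`

The pair shown is made of two reactions of a single class: from left to right as drawn, a 1,5-shift of an acyl group from oxygen to nitrogen each time.

Both reactions share one chain of atoms, N4, C2, C6, C8 and O9, and one acyl carbon, C5. On the left-hand side of the nitro member and of the bromo member stands an open-chain imine, with N4 as its nitrogen and with the acetyl group bonded through C5 to O9. On the right-hand side stands an open-chain aldehyde with O9 as its carbonyl oxygen, and N4 holds the acetyl group as an amide. The right-hand side has the N4-C5 bond, which the left-hand side lacks, and the O9-C5 bond is gone. Along the chain, N4-C2 drops to a single bond, C2-C6 rises to a double bond, C6-C8 drops to a single bond and C8-O9 rises to a double bond. The one changed group stands on C6: a nitro group in the nitro member, a bromo group in the bromo member, on both sides of each reaction. C6 is next to C2 and C8, and it stands two bonds away from each of N4 and O9, the atoms whose bonds to C5 change.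

One definition serves both members: right-hand side less left-hand side, taken between the reactant and the product, each at its lowest located minimum; the structures of reactants and products were optimised once, in the gas phase, and both media use them; reaction energies are ranked with their signs, the more negative being the lower, and not ranked at 1.0 kcal/mol or less apart; only the medium changes; the reaction energies stay electronic and at B3LYP-D3(BJ)/def2-SVP.

The reaction energies in the gas phase are -14.1 kcal/mol (the nitro member) and -9.1 kcal/mol (the bromo member): the nitro member is lower in reaction energy by 5.0 kcal/mol.

Taken in a conductor-like polarizable continuum model of toluene, the reaction energy is -15.6 kcal/mol in the nitro member's case and -9.3 kcal/mol in the bromo member's; the nitro member's reaction energy is the lower of the two, by 6.3 kcal/mol.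

On paper, the bromo member's reaction forwards and the nitro member's backwards add up to an exchange, whose energy is the bromo member's reaction energy less the nitro member's.

From the gas phase to the conductor-like model of toluene, -1.5 kcal/mol is the shift of the nitro member's reaction energy and -0.2 kcal/mol that of the bromo member's; the difference was +5.0 kcal/mol and becomes +6.3 kcal/mol: a change of 1.3 kcal/mol.

For 168 pairs from 147 reactions of the class, this change of medium shifts a reaction energy by 1.0 kcal/mol and the difference within a pair by 0.6 kcal/mol, median sizes; in eight pairs out of ten the difference changes by at most 1.2 kcal/mol; ranking is possible in the gas phase for 107 pairs: in the conductor-like model of toluene the ranking comes out the same in 95, opposite in none, too close to call in 12; that count includes this pair.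

For a pair of the class that was not counted, the difference in the gas phase is kept as the estimate in the conductor-like model of toluene, with 1.2 kcal/mol either way covering eight cases out of ten; the ranking is kept in 95 of 107 ranked pairs; one reaction energy alone shifts by 1.0 kcal/mol in the median, more than the 0.6 kcal/mol of a difference but short of double; the 1.2 kcal/mol reflects how the differences scatter, not how accurate the continuum model is.

The rule, applied to this pair, misses by 1.3 kcal/mol, outside the 1.2 kcal/mol allowed; the ranking is the same both times: the nitro member lies lower in the gas phase and in the conductor-like model of toluene.

How often such an estimate holds was counted on some computed cases of the class; for further cases it may hold less often.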